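What the forecaster could see was the pair of structures and the two bonds that change; what it could not see was any number of the calculation. The step as drawn is `COC(C[S:4]C)OC.C[CH2:1][Cl:2]>>COC(C[S@@+:4](C)[CH2:1]C)OC.[Cl-:2]`. The step drawn here, read from left to right, is a bimolecular alkylation of a sulfide by an alkyl halide to a sulfonium salt. Partner A is `COC(C[S:4]C)OC`, which bears S4, and partner B is `C[CH2:1][Cl:2]`, which bears C1 and Cl2.

In partner A, S4 bears a methyl group and a methylene group, and that methylene leads to a carbon carrying two methoxy groups. In partner B, C1 is a methylene carbon that bears a methyl group and Cl2. S4-C1 forms and C1-Cl2 breaks. Two neutral molecules stand on the left, and a cation and a chloride anion stand on the right.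

The forecaster pictured S4 attacking C1 from the side opposite Cl2. It reasoned that the oxygen atoms would dull S4 slightly by inductive withdrawal. It thought that soft, polarizable sulfur should remain a competent nucleophile toward an alkyl halide. It expected the methyl group beside C1 to obstruct the backside approach a little. Chloride was thought to be only a middling leaving group. The forecaster concluded that the barrier should stand noticeably above that of the simplest methyl transfer.

For the transition state, the forecaster expected both partial bonds to be stretched, with C1 close to trigonal. It expected the C1-Cl2 partial bond to have a length typical of such displacements. It reasoned that the large size of sulfur should make the forming S4-C1 bond of similar length. The forecaster judged that the two bonds should be about equally extended. It assumed that the charge separation would be incomplete at that point. It concluded that the transition state should be central.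

Now to the calculation. The path runs in one stage. The level is M06-2X/def2-TZVP//B3LYP-D3(BJ)/ma-def2-SVP (with p functions on hydrogen) in a conductor-like polarizable continuum model of acetonitrile and the energies are given in electronic energy, unless something else is named; a barrier is counted from the separated molecules; the geometries were optimised in that medium too. The first figure for the climb is a barrier in electronic energy above the separated molecules at B3LYP-D3(BJ)/ma-def2-SVP (with p functions on hydrogen) in a conductor-like polarizable continuum model of acetonitrile that comes to 14.2 kcal/mol. Beside it stands a barrier in electronic energy above the separated molecules at M06-2X/def2-TZVP//B3LYP-D3(BJ)/ma-def2-SVP (with p functions on hydrogen) in a conductor-like polarizable continuum model of acetonitrile that comes to 23.5 kcal/mol. The blind forecast of 27.0 kcal/mol for the barrier in electronic energy above the separated molecules at M06-2X/def2-TZVP//B3LYP-D3(BJ)/ma-def2-SVP (with p functions on hydrogen) in a conductor-like polarizable continuum model of acetonitrile came out 3.5 kcal/mol too high. The balance of the whole step is a reaction energy in electronic energy between the separate, relaxed molecules of the two sides at M06-2X/def2-TZVP//B3LYP-D3(BJ)/ma-def2-SVP (with p functions on hydrogen) in a conductor-like polarizable continuum model of acetonitrile that comes to 0.3 kcal/mol.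

The optimised saddle point, with a single imaginary frequency of 380i cm-1, has S4-C1 measuring 2.51 Å at the transition state. The forecast of 2.35 Å for S4-C1 came out 0.16 Å too short. Next along the path comes S4-C1 measuring 1.84 Å at the product end of the path. The bond that breaks starts from C1-Cl2 measuring 1.84 Å at the reactant end of the path, and the saddle point has C1-Cl2 measuring 2.43 Å at the transition state. The forecast of 2.36 Å for C1-Cl2 came out 0.07 Å too short, which counts as a hit.

What the climb costs each molecule is the next question. The electronic distortion energy of partner A at B3LYP-D3(BJ)/ma-def2-SVP (with p functions on hydrogen) in a conductor-like polarizable continuum model of acetonitrile, 0.3 kcal/mol, is smaller than that of partner B, 24.9 kcal/mol. The 0.3 kcal/mol of electronic energy to distort partner A, the 24.9 kcal/mol of electronic energy to distort partner B and the electronic interaction energy of -11.0 kcal/mol between them add up to the barrier of 14.2 kcal/mol in electronic energy above the separated molecules at B3LYP-D3(BJ)/ma-def2-SVP (with p functions on hydrogen) in a conductor-like polarizable continuum model of acetonitrile.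

The electrons come next. The charges are IAO charges and the bond orders are of Wiberg's kind, in the IAO basis, at B3LYP-D3(BJ)/ma-def2-SVP (with p functions on hydrogen). Along the path one finds Cl2 with a charge of -0.19 e at the reactant end of the path, then Cl2 with a charge of -0.69 e at the transition state. On the sulfur side the calculation has S4 with a charge of 0.04 e at the reactant end of the path, then S4 with a charge of 0.27 e at the transition state. Between the molecules, partner A has given up 0.30 e of charge at the transition state, and partner B has taken up 0.30 e of charge at the transition state.

How far have the bonds come? The optimised structure carries a bond order of 0.38 for S4-C1 at the transition state and a bond order of 0.40 for C1-Cl2. Counted over the whole path, S4-C1 stands at 40% of its change in bond order, and C1-Cl2 stands at 58% of its change in bond order. On average the two forming and breaking bonds stand at 49% of their change in bond order. S4-C1 makes up 50% of the stretching of the two forming and breaking bonds in the imaginary mode, and C1-Cl2 makes up 50% of the stretching of the two forming and breaking bonds in the imaginary mode. Concerning the look of the transition state, the blind forecast that the transition state would be central holds: the saddle point is central.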